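I start with what is drawn. One partner is plain ethene, `[CH2:6]=[CH2:8]`, with two methylene ends, C6 and C8, and nothing else on them. The other partner is `[H]/N=C/[NH:4][NH2:5]`. N4 and N5 are joined by a single bond. N5 is the terminal amino nitrogen and carries H5. N4 carries H4 and is also bonded to the carbon of the imine group.

Now the bonds. C8-H5 forms and C6-H4 forms. H5-N5 breaks and H4-N4 breaks. N4-N5 rises to a double bond, and C8-C6 drops to a single bond. The products are `[CH3:8][CH3:6]` and `[H]/N=C/[N:4]=[N:5]/[H]`. I count the ring of reacting atoms: N5, H5, C8, C6, H4, N4. Six atoms.

What would one expect from this alone? The forecaster reasoned that the two moving hydrogens and the growing nitrogen-nitrogen double bond are coupled in one cyclic flow of electrons, so it expected no intermediate and a path in one stage. The forecaster judged the two nitrogens to be unequal. It reasoned that the lone pair on N4 is drawn toward the imine group, while the lone pair on N5 should stay free to push on H5-N5. H5 was therefore expected to reach C8 with hydride-like character before H4 reaches C6. The forecaster thought that making ethane pays well, but that oxidising the nitrogen fragment only to an azo compound would cost part of that gain. It therefore expected a transition state midway between the two ends. For the height, the forecaster argued that two stretched nitrogen-hydrogen bonds and lost conjugation with the imine group should cost energy.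

Now I walk the path. I fix my conventions once. On energies: unless something else is named, an energy here is an electronic energy at B3LYP-D3(BJ)/def2-SVP in the gas phase, and a barrier is counted from the complex of the two partners. On bonds: the bond orders are of Wiberg's kind, in the IAO basis.

Where is the top of the path? I look at the four bonds to H5 and H4 there. The calculation gives this point: 38% into the stretch of the path in which the bonds change, the electronic energy at B3LYP-D3(BJ)/def2-SVP in the gas phase stands at 38.9 kcal/mol above the complex of the two partners; C8-H5 is 1.40 Å long (bond order 0.41), C6-H4 is 1.29 Å long (0.52), H5-N5 is 1.26 Å long (0.52), H4-N4 is 1.38 Å long (0.39). On the position of that point: the blind forecast that the transition state would be central holds: judged by how far the bond changes have come, the transition state is central.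

Do the two hydrogens cross in a sequence? On the sequence: the forecast that C8-H5 would change before C6-H4 along the path has the numbers leaning against it: at the transition state they put C6-H4 ahead, though not by enough on every measure for a firm call.

Next I go to the product end of the stretch. What to check there is whether both hydrogens sit on carbon and how the nitrogens stand to them. The calculation finds that 100% into the stretch of the path in which the bonds change, the electronic energy at B3LYP-D3(BJ)/def2-SVP in the gas phase stands at 11.9 kcal/mol above the complex of the two partners; C8-H5 is 1.10 Å long (bond order 0.91), C6-H4 is 1.10 Å long (0.91), H5-N5 is 1.94 Å long (0.05), H4-N4 is 1.95 Å long (0.05). On the shape of the path between the two ends: the blind forecast that the path would run in one stage holds: the path runs in one stage.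

Last, the height. For the path itself the calculation gives a barrier of 38.9 kcal/mol in electronic energy above the complex of the two partners at B3LYP-D3(BJ)/def2-SVP in the gas phase. With the second method on the same geometries the calculation gives a barrier of 48.0 kcal/mol in electronic energy above the complex of the two partners at ωB97M-V/def2-TZVP//B3LYP-D3(BJ)/def2-SVP in the gas phase. On the height: the blind forecast of 35.0 kcal/mol for the barrier in electronic energy above the complex of the two partners at B3LYP-D3(BJ)/def2-SVP in the gas phase came out 3.9 kcal/mol too low.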